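`Fc1ccc([C:6]#[N+:1][O-:3])cc1.CS[C:7]#[C:9]C`

Five atoms make up the ring in which the bonds change: C6, N1 and O3 on one partner, C7 and C9 on the other. Trust only what the drawing shows: `Fc1ccc([C:6]#[N+:1][O-:3])cc1.CS[C:7]#[C:9]C>>CS[c:7]1[c:6](-c2ccc(F)cc2)[n:1][o:3][c:9]1C`. As drawn, from left to right, this step is a 1,3-dipolar cycloaddition of a nitrile oxide to an alkyne.

On the left, C6 carries the fluorinated benzene ring and is joined to N1 by a triple bond. N1 bears a formal positive charge, and O3, bonded to N1, bears a formal negative charge. In the other partner, C7 and C9 are joined by a triple bond; C7 carries a sulfur atom with a methyl group on it, and C9 carries a methyl group of its own. On the right, the same atoms close a single ring in the sequence C6, N1, O3, C9, C7, and the fluorinated benzene ring, the sulfur atom and the methyl group keep their places on C6, C7 and C9.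

Two bonds form: C6-C7 and O3-C9. Each of them joins one partner to the other, and the drawing fixes that pairing, with the sulfur-bearing C7 bonded to C6 and the methyl-bearing C9 bonded to O3. N1-O3, C6-N1 and C7-C9 are present on both sides of the arrow, as bonds of the new ring.

A drawing carries no energies and no distances, and those have to come from the calculation. Its terms come next: unless something else is named, an energy here is an electronic energy at B3LYP-D3(BJ)/def2-SVP in the gas phase, and a barrier is counted from the complex of the two partners. For the bonds, the terms are these: the bond orders are of Wiberg's kind, in the IAO basis.

How far apart stand C6 and C7, and O3 and C9, near the start of the stretch? 3% into the stretch of the path in which the bonds change, the electronic energy at B3LYP-D3(BJ)/def2-SVP in the gas phase stands at 14.1 kcal/mol above the complex of the two partners; C6-C7 is 2.55 Å long (bond order 0.07), O3-C9 is 2.49 Å long (0.07).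

Where, then, does the transition state lie? The transition state comes at 25% of the stretch of the path in which the bonds change. And judged by the bond orders of C6-C7 and O3-C9, where does it stand? The two forming bonds have made 19% of their change in bond order at the transition state, on average: by that measure (under 40% early, over 60% late) it is early; where it lies on the way, in per cent of the stretch, is another measure.

How high is that saddle point, at each of two levels of theory? The calculation gives a barrier of 18.2 kcal/mol in electronic energy above the complex of the two partners at B3LYP-D3(BJ)/def2-SVP in the gas phase. Beside it stands a barrier of 19.9 kcal/mol in electronic energy above the complex of the two partners at ωB97M-V/def2-TZVP//B3LYP-D3(BJ)/def2-SVP in the gas phase. The path runs in one stage.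

Look again at C6-C7 and O3-C9. What has become of them on the far side of the saddle point? 98% into the stretch of the path in which the bonds change, the electronic energy at B3LYP-D3(BJ)/def2-SVP in the gas phase stands at 53.3 kcal/mol below the complex of the two partners; C6-C7 is 1.50 Å long (bond order 1.14), O3-C9 is 1.43 Å long (1.05).

Mark this: the point at 98% of that stretch is not the path's end: its energy stands 20.3 kcal/mol above the minimum at the product end of the path. The step as a whole has a reaction energy in electronic energy between the minima at the two ends of the path at B3LYP-D3(BJ)/def2-SVP in the gas phase that comes to -73.6 kcal/mol.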